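The reaction `[CH2:8]=[CH:1][CH:4]=[CH2:3].C[CH:2]=[S:6]>>C[C@@H:2]1[CH2:8][CH:1]=[CH:4][CH2:3][S:6]1` asks for two new bonds, C8-C2 and C3-S6. The step drawn here, read from left to right, is a hetero-Diels-Alder reaction of a diene with a thiocarbonyl compound. The diene `[CH2:8]=[CH:1][CH:4]=[CH2:3]` is an open chain of four carbons, C8, C1, C4 and C3, and it carries no substituent: C8 and C3 are methylene ends, and each inner carbon bears one hydrogen. The thiocarbonyl compound `C[CH:2]=[S:6]` has a double bond between C2 and S6; C2 bears a methyl group and one hydrogen, and S6 bears no substituent. In the course of the step, C8-C1 drops to a single bond, C4-C3 drops to a single bond, C2-S6 drops to a single bond, and C1-C4 rises to a double bond. New in the product `C[C@@H:2]1[CH2:8][CH:1]=[CH:4][CH2:3][S:6]1` is a six-membered ring holding one sulfur atom, and C2 is now a stereocentre bearing methyl, hydrogen, C8 and S6. The saddle point of this step is the exo one, and the reacting atoms form a ring of six atoms there. B3LYP-D3(BJ)/def2-SVP for energies, geometries and harmonic frequencies alike, ideal gases at 298.15 K and 1 atm each; in this class two molecules meet at the saddle point, and barriers count from the separated molecules. A free energy of activation holds more than the electronic barrier: the changes in zero-point energy and thermal enthalpy, and the entropy change times minus the temperature. A correction of +14.3 kcal/mol leads from this step's barrier of 5.3 kcal/mol in electronic energy to 19.6 kcal/mol in free energy. +13.2 kcal/mol is the entropy term by itself: where two molecules moved and turned freely, one unit does so at the saddle point, and the rest has become vibration. 148 steps of the class are counted: their median correction is +14.7 kcal/mol, and four of five run from +13.8 kcal/mol to +15.8 kcal/mol; this step's correction lies inside that range. On a further step of the class add 14.7 kcal/mol to the electronic barrier and keep a margin of 1.1 kcal/mol: that held in at least four of five counted steps. Tried on this step: 5.3 kcal/mol and 14.7 kcal/mol add up to 20.0 kcal/mol; the calculation gives 19.6 kcal/mol: 0.4 kcal/mol off, inside the margin.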